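`C=C[N:2]=[N+:3]=[N-:8].C/[CH:6]=[CH:7]/C1CCC1`

The ring of reacting atoms at the saddle point has five members, N2, N3, N8, C6 and C7, and the step that holds them is `C=C[N:2]=[N+:3]=[N-:8].C/[CH:6]=[CH:7]/C1CCC1>>C=C[N:2]1[N:3]=[N:8][C@@H:6](C)[C@@H:7]1C1CCC1`. The step drawn here, read from left to right, is a 1,3-dipolar cycloaddition of an azide to an alkene. What can be read off the drawing alone? Two bonds form, N2-C7 and N8-C6. C7-C6 drops to a single bond, and N2-N3 drops to a single bond. The vinyl group stays on N2, the methyl group on C6 and the cyclobutyl group on C7.

What remains open? How high does the saddle point stand above the separated molecules, and how far does that number differ from level to level? A sceptic asks next where the structures come from. The saddle point and the minima on both sides were optimised at B3LYP-D3(BJ)/def2-SVP, and each other level named here is a single point on those geometries. Here the level is B3LYP-D3(BJ)/def2-SVP in the gas phase, energies are told in electronic energy and a barrier is measured from the separated molecules, save where something else is named.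

What, then, does the geometry's own level give? The calculation finds a 12.9 kcal/mol barrier in electronic energy above the separated molecules at B3LYP-D3(BJ)/def2-SVP in the gas phase. For the step as a whole there is a reaction energy that comes to -30.8 kcal/mol in electronic energy between the separate, relaxed molecules of the two sides at B3LYP-D3(BJ)/def2-SVP in the gas phase.

Does the barrier stay put when the basis set changes and the functional does not? That question goes to B3LYP-D3(BJ)/def2-TZVP, which yields a 16.8 kcal/mol barrier in electronic energy above the separated molecules at B3LYP-D3(BJ)/def2-TZVP//B3LYP-D3(BJ)/def2-SVP in the gas phase. With B3LYP-D3(BJ)/def2-SVP as the reference, B3LYP-D3(BJ)/def2-TZVP//B3LYP-D3(BJ)/def2-SVP gives a barrier, counted from the separated molecules, that is 3.9 kcal/mol higher, in electronic energy in the gas phase. Its figure for the whole step is a reaction energy that comes to -24.7 kcal/mol in electronic energy between the separate, relaxed molecules of the two sides at B3LYP-D3(BJ)/def2-TZVP//B3LYP-D3(BJ)/def2-SVP in the gas phase.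

What happens when the functional changes and the basis set of the optimisation stays? Here PBE0-D3(BJ)/def2-SVP has a 13.1 kcal/mol barrier in electronic energy above the separated molecules at PBE0-D3(BJ)/def2-SVP//B3LYP-D3(BJ)/def2-SVP in the gas phase. With B3LYP-D3(BJ)/def2-SVP as the reference, PBE0-D3(BJ)/def2-SVP//B3LYP-D3(BJ)/def2-SVP moves the barrier, counted from the separated molecules, by no more than 0.2 kcal/mol, in electronic energy in the gas phase: the two values count as about the same. The two sides of the step stand apart by a reaction energy that comes to -38.4 kcal/mol in electronic energy between the separate, relaxed molecules of the two sides at PBE0-D3(BJ)/def2-SVP//B3LYP-D3(BJ)/def2-SVP in the gas phase.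

And the same functional with the other basis set? The single point at PBE0-D3(BJ)/def2-TZVP brings a 16.3 kcal/mol barrier in electronic energy above the separated molecules at PBE0-D3(BJ)/def2-TZVP//B3LYP-D3(BJ)/def2-SVP in the gas phase. With B3LYP-D3(BJ)/def2-SVP as the reference, PBE0-D3(BJ)/def2-TZVP//B3LYP-D3(BJ)/def2-SVP gives a barrier, counted from the separated molecules, that is 3.4 kcal/mol higher, in electronic energy in the gas phase. For the whole step it brings a reaction energy that comes to -33.9 kcal/mol in electronic energy between the separate, relaxed molecules of the two sides at PBE0-D3(BJ)/def2-TZVP//B3LYP-D3(BJ)/def2-SVP in the gas phase.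

Two functionals remain to be asked, each with that basis set. What does ωB97M-V/def2-TZVP report for this saddle point? It reports a 19.7 kcal/mol barrier in electronic energy above the separated molecules at ωB97M-V/def2-TZVP//B3LYP-D3(BJ)/def2-SVP in the gas phase. With B3LYP-D3(BJ)/def2-SVP as the reference, ωB97M-V/def2-TZVP//B3LYP-D3(BJ)/def2-SVP gives a barrier, counted from the separated molecules, that is 6.8 kcal/mol higher, in electronic energy in the gas phase. Between the two sides it has a reaction energy that comes to -34.0 kcal/mol in electronic energy between the separate, relaxed molecules of the two sides at ωB97M-V/def2-TZVP//B3LYP-D3(BJ)/def2-SVP in the gas phase.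

What is left to check at ωB97X-D/def2-TZVP? The barrier there is a 21.4 kcal/mol barrier in electronic energy above the separated molecules at ωB97X-D/def2-TZVP//B3LYP-D3(BJ)/def2-SVP in the gas phase. With B3LYP-D3(BJ)/def2-SVP as the reference, ωB97X-D/def2-TZVP//B3LYP-D3(BJ)/def2-SVP gives a barrier, counted from the separated molecules, that is 8.5 kcal/mol higher, in electronic energy in the gas phase. The last figure needed for the whole step is a reaction energy that comes to -32.1 kcal/mol in electronic energy between the separate, relaxed molecules of the two sides at ωB97X-D/def2-TZVP//B3LYP-D3(BJ)/def2-SVP in the gas phase.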